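Start with what sits on the reacting atoms in `COC(=O)[C@@:8]12C[C@@H](c3ccco3)[C@@H:1]([CH:5]=[CH:4]1)[O:3][C:9]2=O>>COC(=O)[C:8]1=[CH:4][CH:5]=[CH:1][C@H](c2ccco2)C1.O=[C:9]=[O:3]`. The step drawn here, read from left to right, is a retro-Diels-Alder loss of carbon dioxide from the bicyclic adduct of a 2-pyrone and an alkene. C8 is a quaternary bridgehead: you find on it the methyl ester group, a ring methylene, the alkene carbon C4 and the carbonyl carbon C9. That methylene leads to a ring carbon with a furyl group, and this carbon is bonded to the other bridgehead, C1. What does C1 bear? One hydrogen, the alkene carbon C5 and the ring oxygen O3. How are the two bridgeheads joined? By three two-atom bridges: C4 and C5 with their double bond, C9 and O3, and the methylene with the furyl-bearing carbon. C9 carries a carbonyl oxygen as well as O3, which makes its bridge a ring ester. Which bonds change? C8-C9 breaks and C1-O3 breaks, and O3-C9 rises to a double bond, giving carbon dioxide from C9, O3 and the carbonyl oxygen. In the carbon skeleton, C8-C4 rises to a double bond, C5-C1 rises to a double bond, and C4-C5 drops to a single bond. What is new in the other product? `COC(=O)[C:8]1=[CH:4][CH:5]=[CH:1][C@H](c2ccco2)C1` is a single six-membered ring, in which C8 holds the ester group and C1 has lost its oxygen and holds its one hydrogen. Electronic energies in the gas phase, barriers from the reactant at its lowest located minimum; both levels on geometries from B3LYP-D3(BJ)/def2-SVP. At B3LYP-D3(BJ)/def2-SVP this step's barrier is 29.8 kcal/mol, at B3LYP-D3(BJ)/def2-TZVP 27.2 kcal/mol: a move by -2.6 kcal/mol. That move has a median of -2.4 kcal/mol in its class (244 steps computed alike) and runs from -3.0 kcal/mol to -1.9 kcal/mol in eight of ten: this step lies inside that span. What carries over to a next step computed alike is the barrier at B3LYP-D3(BJ)/def2-SVP plus the class's median, with an allowance of 0.6 kcal/mol, as an estimate of the barrier at B3LYP-D3(BJ)/def2-TZVP: in the class itself that held for eight of ten or more of the steps. This step's own barriers, 29.8 kcal/mol at B3LYP-D3(BJ)/def2-SVP and 27.2 kcal/mol at B3LYP-D3(BJ)/def2-TZVP, differ by 2.6 kcal/mol; adding the median gives 27.4 kcal/mol and leaves 0.2 kcal/mol: within the allowance. This step belongs to the 244 steps counted. With the geometries unchanged, a better level, ωB97M-V/def2-TZVP, gives this step a barrier of 36.6 kcal/mol.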